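As you read this reaction, look at which groups sit on and next to the reacting atoms: `C[C:3](=[O:6])[CH:7]=[C:5]=[O:10].CC(C)[C:8]#[CH:9]>>CC(C)[c:8]1[c:5](=[O:10])[cH:7][c:3](C)[o:6][cH:9]1`. The step drawn here, read from left to right, is a [4+2] cycloaddition of an alpha-oxoketene with an alkyne to a 4H-pyran-4-one.

What do you have on the left? The oxoketene, `C[C:3](=[O:6])[CH:7]=[C:5]=[O:10]`, is an open chain. C3 carries a methyl group and the doubly bonded oxygen O6. C7 carries one hydrogen and links C3 to C5. C5 carries no hydrogen or carbon group of its own: it stands between C7 and O10, doubly bonded to both. The alkyne, `[CH:9]#[C:8]C(C)C`, is terminal: C9 carries one hydrogen, C8 carries an isopropyl group, and a triple bond joins the two. So each reacting carbon of the alkyne has one small feature to tell it apart, a hydrogen on C9 and a branched carbon group on C8.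

Which atoms meet? Two bonds form, and each joins an atom of the oxoketene to an atom of the alkyne. O6-C9 forms between the keto oxygen and the hydrogen-bearing alkyne carbon. C5-C8 forms between the middle carbon of the ketene and the alkyne carbon with the isopropyl group.

What happens to the bonds already there? O6-C3 drops to a single bond. C3-C7 rises to a double bond. C7-C5 drops to a single bond. C9-C8 drops from a triple to a double bond. No bond to hydrogen changes, and the methyl and isopropyl groups stay on their carbons.

What is new in the product, `C[c:3]1[cH:7][c:5](=[O:10])[c:8](C(C)C)[cH:9][o:6]1`? It has a six-membered ring, with O6 as the ring oxygen between C3 and C9, and with C5 holding O10 outside the ring, beside the isopropyl-bearing C8.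

In this class two molecules meet at the saddle point; level, geometries and harmonic frequencies: B3LYP-D3(BJ)/def2-SVP, gas phase; both barriers count from the separated molecules. Zero-point energy is what a molecule's vibrations keep at absolute zero; a barrier takes in its change from starting point to saddle point. In electronic energy 15.1 kcal/mol, with zero-point energy 16.2 kcal/mol: this reaction's correction comes to +1.1 kcal/mol. Four in five of 239 counted reactions of the class show a correction from +0.7 kcal/mol to +1.3 kcal/mol, median +1.0 kcal/mol. What to try on a further reaction of the class: add 1.0 kcal/mol, allow a margin of 0.3 kcal/mol; at least four cases in five stayed inside that. For this reaction the sum is 16.1 kcal/mol, the computed barrier 16.2 kcal/mol: a gap of 0.1 kcal/mol, inside the margin.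

How often such an estimate holds was counted on some computed cases of the class; for further cases it may hold less often.

With the geometries unchanged, a better level, ωB97M-V/def2-TZVP, gives this step an electronic barrier of 23.6 kcal/mol.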